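When `C=[N+](C)[N-]C(=O)c1ccccc1` meets `C#CC(F)(F)F`, which alkyne carbon ends up bonded to nitrogen?

Let us begin with the drawing, using the labelled forms `C[N+:5](=[CH2:3])[N-:4]C(=O)c1ccccc1` and `FC(F)(F)[C:1]#[CH:2]`. C3 is a methylene end, double-bonded to N5, and N5 carries a methyl group and a formal positive charge. Its neighbour N4 carries a formal negative charge and the benzoyl group. In the alkyne, C1 bears the trifluoromethyl group and C2 bears a hydrogen.

C3 and N4 must each find a partner among the two alkyne carbons, so two pairings exist. The substituted carbon at nitrogen path is `C[N+:5](=[CH2:3])[N-:4]C(=O)c1ccccc1.FC(F)(F)[C:1]#[CH:2]>>C[N:5]1[CH2:3][CH:2]=[C:1](C(F)(F)F)[N:4]1C(=O)c1ccccc1`: C3-C2 forms, N4-C1 forms, and the trifluoromethyl carbon ends up bonded to N4. The substituted carbon at carbon path is `C[N+:5](=[CH2:3])[N-:4]C(=O)c1ccccc1.FC(F)(F)[C:1]#[CH:2]>>C[N:5]1[CH2:3][C:1](C(F)(F)F)=[CH:2][N:4]1C(=O)c1ccccc1`: C3-C1 forms, N4-C2 forms, and the trifluoromethyl carbon ends up bonded to C3. Each product is a five-membered ring.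

What would one expect from these structures alone? The forecaster mistook C3 for the nucleophilic end, which in an azomethine imine like this one is the terminal nitrogen, N4. It reasoned that the benzoyl group would drain charge from N4 and, wrongly, that this would leave that end the less nucleophilic one. The trifluoromethyl group was expected to make the alkyne electron-poor, with C2 as its most electrophilic carbon. First contact should then come between C3 and C2, and N4-C1 should close behind it. The forecaster thought that C1 would be a less electrophilic target for C3 on the rival path. The forecaster expected that the substituted carbon at nitrogen path would have the lower barrier. It also guessed a size for the gap between the two.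

Barriers are counted from the separated molecules; unless something else is named they are given in electronic energy, in the gas phase, at ωB97M-V/def2-TZVP//B3LYP-D3(BJ)/def2-SVP. On the order of the two paths, the blind forecast that the substituted carbon at nitrogen path would have the lower barrier does not hold: the barrier in electronic energy above the separated molecules at ωB97M-V/def2-TZVP//B3LYP-D3(BJ)/def2-SVP in the gas phase on the substituted carbon at carbon path, 6.5 kcal/mol, is lower than that on the substituted carbon at nitrogen path, 8.3 kcal/mol. The blind forecast of 2.5 kcal/mol for the gap by which the substituted carbon at nitrogen path would lie below the other, both barriers taken in electronic energy above the separated molecules at ωB97M-V/def2-TZVP//B3LYP-D3(BJ)/def2-SVP in the gas phase, came out 4.3 kcal/mol too large.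

The substituted carbon at carbon path is favoured over the substituted carbon at nitrogen path, of the paths computed. Put as one gap, the barrier in electronic energy above the separated molecules at ωB97M-V/def2-TZVP//B3LYP-D3(BJ)/def2-SVP in the gas phase of the substituted carbon at carbon path lies 1.8 kcal/mol below that of the substituted carbon at nitrogen path.

So what do the two transition states look like? To compare them we need bond orders and charges, and here the charges are IAO charges and the bond orders are of Wiberg's kind, in the IAO basis, at B3LYP-D3(BJ)/def2-SVP. The transition state is early in both paths. Look at the forming bonds: C3-C2 stands at 32% of its change in bond order at the transition state of the substituted carbon at nitrogen path, and N4-C1 stands at 18% of its change in bond order. The rival path has its own pair: C3-C1 stands at 24% of its change in bond order at the transition state of the substituted carbon at carbon path, and N4-C2 stands at 22% of its change in bond order. At the transition state of the substituted carbon at carbon path, C3-C1 and N4-C2 are about equally far along.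

Now the charges, beginning with the methylene end. The charge on C3 at the transition state of the substituted carbon at carbon path, -0.15 e, is more positive than that at the transition state of the substituted carbon at nitrogen path, -0.18 e. At the nitrogen end, the charge on N4 at the transition state of the substituted carbon at nitrogen path, -0.32 e, and that at the transition state of the substituted carbon at carbon path, -0.30 e, are about the same. For the alkyne carbon bonding to C3, the calculation has -0.19 e on C2 at the transition state of the substituted carbon at nitrogen path and -0.16 e on C1 at the transition state of the substituted carbon at carbon path. For the alkyne carbon bonding to N4, it has -0.10 e on C1 at the transition state of the substituted carbon at nitrogen path and -0.12 e on C2 at the transition state of the substituted carbon at carbon path.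

Beyond the saddle points lie the two products, each with its own reaction energy. The reaction energy in electronic energy between the separate, relaxed molecules of the two sides at ωB97M-V/def2-TZVP//B3LYP-D3(BJ)/def2-SVP in the gas phase on the substituted carbon at nitrogen path, -61.1 kcal/mol, is higher than that on the substituted carbon at carbon path, -66.8 kcal/mol. Finally, the barrier in electronic energy above the separated molecules at B3LYP-D3(BJ)/def2-SVP in the gas phase on the substituted carbon at nitrogen path, 3.3 kcal/mol, is higher than that on the substituted carbon at carbon path, 2.0 kcal/mol.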